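The bonds that have to be made and broken stand in the labelled drawing `C/[C:1](=[N:9]\c1cc(F)cc(F)c1)[O:6][c:2]1ccccc1>>C[C:1]([N:9](c1cc(F)cc(F)c1)[c:2]1ccccc1)=[O:6]`. As drawn, from left to right, this step is a Chapman rearrangement. C2-N9 forms, a new bond from the ring carbon C2 to the nitrogen N9, and C2-O6 breaks, the bond by which that same carbon is held to the oxygen O6. The left side is one molecule, an aryl imidate: the phenyl ring is attached through C2 to O6, and O6 is attached to C1, which carries a methyl group. N9 carries a difluorophenyl ring, with its two fluorine atoms meta to the ring carbon attached to N9. The right side is also one molecule, a tertiary amide, an acetamide in which N9 bears two aryl rings, the phenyl ring at C2 and the difluorophenyl ring. The phenyl ring has no substituent of its own, and C2 is the ring atom that changes its partner. O6 and N9 are both attached to C1, and the new partner of C2 is the atom one carbon away from the old one. In the drawing, C1-N9 drops to a single bond, and O6-C1 rises to a double bond: the carbon-nitrogen double bond on the left gives way to the carbonyl group on the right. Both sides hold the same atoms, as isomers. For both reaction energies the reactant side's energy is taken off the product side's: a difference between the reactant and the product, each at its lowest located minimum; geometries, harmonic frequencies and energies are all computed at B3LYP-D3(BJ)/def2-SVP in the gas phase; in this class one molecule becomes another. For this step the calculation gives a reaction energy of -16.0 kcal/mol in electronic energy and of -15.3 kcal/mol with zero-point energy: its correction is +0.7 kcal/mol. Every vibration keeps some energy even at absolute zero, its zero-point energy; no molecule is gained or lost here, so the correction reflects stiffer or softer vibrations, not more or fewer of them. Class aside, over 14,077 computed steps in which one molecule becomes another, none larger than 26 non-hydrogen atoms, the correction has a median of 0.0 kcal/mol, and four in five lie between -0.9 kcal/mol and +1.8 kcal/mol; for any such step of a class not counted here the electronic reaction energy stands as the estimate; margin 1.8 kcal/mol. For the 151 steps counted in this class alone the correction has a median of +0.6 kcal/mol and spans +0.3 kcal/mol to +0.8 kcal/mol in four cases of five; this step lies inside that range. With the class known, add 0.6 kcal/mol to a further step's electronic reaction energy to get the one with zero-point energy, with a margin of 0.3 kcal/mol, that range's farthest reach from its median; neither margin says how accurate a reaction energy is at this level: each measures the spread of the correction. On this step the coarser rule adds nothing: -16.0 kcal/mol against -15.3 kcal/mol computed, 0.7 kcal/mol apart, inside the coarser rule's margin of 1.8 kcal/mol. The class's rule yields -16.0 kcal/mol plus 0.6 kcal/mol, that is -15.4 kcal/mol, and leaves 0.1 kcal/mol to the computed -15.3 kcal/mol: inside the class's margin of 0.3 kcal/mol; on this step the class's rule is the closer of the two.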